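`[cH:10]1[cH:1][cH:3][n:2][n:4][cH:5]1.COC[C:9](C(=O)OC)=[CH2:11]>>COC[C@:9]1(C(=O)OC)[C@H:5]2[CH:10]=[CH:1][C@H:3]([N:2]=[N:4]2)[CH2:11]1`

`[cH:10]1[cH:1][cH:3][n:2][n:4][cH:5]1.CC[C:9](C(=O)OC)=[CH2:11]>>CC[C@@:9]1(C(=O)OC)[C@@H:5]2[CH:10]=[CH:1][C@@H:3]([N:2]=[N:4]2)[CH2:11]1`

The two reactions shown share their class: either one, taken from left to right as drawn, is a Diels-Alder reaction of an azine with an alkene or allene.

Both reactions start from the same ring on the left-hand side, six atoms with the two nitrogens N2 and N4 next to each other, and both pair it with an alkene whose end carbon C11 is a bare methylene and whose inner carbon C9 carries a methyl ester. On the right-hand side each member is a single bicyclic molecule. C3 and C5, the ring carbons bonded to the nitrogens, are now the bridgeheads, and three bridges join them: N2-N4, C10-C1 and the two-carbon unit C11-C9. The right-hand side has two bonds that the left-hand side lacks: C3-C11 forms and C5-C9 forms. No bond is gone as drawn. The alkene double bond C11-C9 drops to a single bond. Inside the old ring, C3-N2, N4-C5, C1-C3 and C10-C5 each drop to a single bond, while N2-N4 rises to a double bond and C10-C1 rises to a double bond.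

The one group that changes stands on C9. In the methoxymethyl member it is a methylene carrying a methoxy group; in the ethyl member it is a methylene carrying a methyl group. That group sits directly on an atom whose bonds change, on both sides: on the left on the alkene carbon C9, on the right on the ring carbon C9, now bonded to C5. The methoxy oxygen of the one member and the methyl carbon of the other stand with one carbon between them and C9.

The same structures, those optimised in the gas phase, are used in both media; the level B3LYP-D3(BJ)/def2-SVP and electronic energy are common to the four reaction energies; reaction energies are ranked with their signs, the more negative being the lower, and not ranked at 1.0 kcal/mol or less apart; both reaction energies are defined alike: the difference between the separate, relaxed molecules of the two sides, with the left-hand side subtracted.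

The methoxymethyl member's reaction energy in the gas phase amounts to -8.1 kcal/mol, the ethyl member's to -7.1 kcal/mol: too close to call, the difference being 1.0 kcal/mol.

In a conductor-like polarizable continuum model of acetonitrile the reaction energy of the methoxymethyl member is -5.0 kcal/mol and that of the ethyl member -3.8 kcal/mol; the methoxymethyl member's reaction energy is the lower of the two, by 1.2 kcal/mol.

Run the ethyl member's reaction forwards and the methoxymethyl member's backwards, on paper: the energy of that exchange is the ethyl member's reaction energy less the methoxymethyl member's.

On going from the gas phase to the conductor-like model of acetonitrile the reaction energy of the methoxymethyl member shifts by +3.1 kcal/mol, the one of the ethyl member by +3.3 kcal/mol; the difference reads +1.0 kcal/mol in the gas phase and +1.2 kcal/mol in the conductor-like model of acetonitrile and so changes by 0.2 kcal/mol.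

In this class, where 319 pairs of 277 reactions are counted, signs aside, the median is 1.5 kcal/mol for a reaction energy's shift and 0.7 kcal/mol for a difference's change, and 1.3 kcal/mol bounds the change in eight pairs out of ten; ranking is possible in the gas phase for 233 pairs: in the conductor-like model of acetonitrile the ranking comes out the same in 207, opposite in none, too close to call in 26; the pairs counted for the class include this pair.

If a further pair from the class is to be judged, the difference in the conductor-like model of acetonitrile can be put equal to the one in the gas phase, a rule that is off by 1.3 kcal/mol or less eight times out of ten; the ranking is kept in 207 of 233 ranked pairs; for a single reaction energy the median shift is 1.5 kcal/mol: at least twice a difference's 0.7 kcal/mol; what is measured is the change of medium, not the error of the continuum model.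

Carried over unchanged, this pair's difference would be off by 0.2 kcal/mol, within the 1.3 kcal/mol allowed; and a ranking is possible in the conductor-like model of acetonitrile (the methoxymethyl member lower) but not in the gas phase.

How often such an estimate holds was counted on some computed cases of the class; for further cases it may hold less often.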